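Three bonds change in `CO[Si:5]OC.COc1ccccc1[SiH3:2]>>COc1ccccc1[SiH2:2][SiH:5](OC)OC`: Si5-Si2 forms, Si5-H2 forms, and Si2-H2 breaks. As drawn, from left to right, this step is an insertion of a silylene into the Si-H bond of a hydrosilane. Partner A is `CO[Si:5]OC`, which bears Si5, and partner B is `COc1ccccc1[SiH3:2]`, which bears H2 and Si2.

Now look at what sits on the reacting atoms. Si5 carries two methoxy groups and no hydrogen. Si2 carries three hydrogens, H2 among them, and is bonded to a benzene ring, which has a methoxy group on the neighbouring ring carbon. H2 has to leave Si2 and end up on Si5, so Si5 finishes with four bonds: two to oxygen, one to Si2 and one to H2. Si2 keeps its ring and its other two hydrogens.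

What should you ask of this step? Where does H2 stand between the two silicon atoms at the saddle point? Which bond has moved further? Which partner hands over charge, and which one pays for the bending?

Start with the geometry. The optimised saddle point has 2.38 Å for Si5-Si2 and 1.78 Å for Si5-H2 and 1.74 Å for Si2-H2 at the transition state. And where did the breaking bond start? Partner B enters the path with an Si2-H2 distance of 1.49 Å at the reactant end of the path. Now turn to the far end of the path, which closes with an Si5-Si2 distance of 2.35 Å at the product end of the path and an Si5-H2 distance of 1.50 Å.

How far has each bond come? Here you need a scale: charges are IAO charges and bond orders are Wiberg bond orders in the IAO basis, at B3LYP-D3(BJ)/def2-SVP. On it, the saddle point shows a bond order of 0.71 for Si5-Si2 at the transition state, a bond order of 0.51 for Si5-H2 and a bond order of 0.37 for Si2-H2. Si5-Si2 has covered 78% of the way to its product bond order. Si5-H2 has covered 60% of the way to its product bond order, and Si2-H2 has covered 62% of the way to its product bond order. Which bond is out in front, then? At the transition state, Si5-Si2 is further along than Si5-H2, and Si5-Si2 is further along than Si2-H2 at the transition state. And where does the saddle point lie between the two ends? The transition state is late, and the path has a single stage.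

Which bonds stretch in the motion that crosses the saddle point? The structure has a single imaginary frequency of 421i cm-1. Of the stretching of the three forming and breaking bonds in the imaginary mode, Si2-H2 makes up 60%.

What about charge? Partner A has given up 0.04 e of charge at the transition state, and partner B has taken up 0.04 e of charge at the transition state.

Now for the energies. Unless the sentence names something else, read every energy as free energy (harmonic, 1 M) at ωB97M-V/def2-TZVP on geometries from B3LYP-D3(BJ)/def2-SVP in the gas phase and every barrier as measured from the separated molecules. Which partner pays for the bending? In the calculation, the electronic distortion energy of partner B at B3LYP-D3(BJ)/def2-SVP in the gas phase, 29.9 kcal/mol, is larger than that of partner A, 4.4 kcal/mol. How does that bill combine with the attraction between the partners? The 4.4 kcal/mol of electronic energy to distort partner A, the 29.9 kcal/mol of electronic energy to distort partner B and the electronic interaction energy of -9.9 kcal/mol between them add up to the barrier of 24.4 kcal/mol in electronic energy above the separated molecules at B3LYP-D3(BJ)/def2-SVP in the gas phase.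

How high is the climb in free energy? The calculation gives a 34.9 kcal/mol barrier above the separated molecules, in free energy (harmonic, 1 M) at ωB97M-V/def2-TZVP//B3LYP-D3(BJ)/def2-SVP in the gas phase. And where does the step end? It closes with a -15.8 kcal/mol reaction energy between the separate, relaxed molecules of the two sides, in free energy (harmonic, 1 M) at ωB97M-V/def2-TZVP//B3LYP-D3(BJ)/def2-SVP in the gas phase.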